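Let us put on the board what the forecaster had: the two structures, the bonds that change, the level, the medium and the questions asked. It had no energy, no length and no bond order from the calculation. Here is the drawing we all share: `C/[C:2](=[CH:9]/[CH:11]=[CH:1]\[CH:7]=[CH2:10])[CH2:6]C>>C[C:2](/[CH:9]=[CH:11]\[CH:1]=[CH:7]/[CH3:10])=[CH:6]/C`. As drawn, from left to right, this step is a [1,7]-sigmatropic hydrogen shift.

We read along the chain, slowly. C6 carries H6 and a methyl group, and it is joined to C2, which carries a second methyl group. From C2 the chain runs through C9, C11, C1 and C7 to the terminal methylene C10. On the left of the arrow the double bonds are C2-C9, C11-C1 and C7-C10. On the right they are C6-C2, C9-C11 and C1-C7, and C10 has become a methyl group. In the same step H6-C6 breaks and H6-C10 forms. Meanwhile C6-C2, C9-C11 and C1-C7 each rise to a double bond, while C2-C9, C11-C1 and C7-C10 each drop to a single bond.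

Now the reasoning from these structures alone. The forecaster reasoned that H6 would have to travel antarafacially across the chain. The forecaster pictured the cis inner double bonds letting the chain coil into a helix that would bring C6 and C10 close. The forecaster judged that forcing this coil and losing some conjugation would cost energy. The forecaster expected the methyl group on C6 to lend some stabilisation to the partly formed double-bond centre and to ease the barrier somewhat. The forecaster inferred a figure for the barrier from this balance.

The forecaster argued that the new double bond C6-C2 would carry more substituents than C7-C10 and that the product should lie slightly below the reactant. The forecaster reasoned that carbon at both ends and this slight bias should give a nearly symmetric transition state. The hydrogen would sit roughly midway, and the forecaster thought it would stay a little closer to C6 than to C10. The forecaster concluded that the transition state would be central.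

Now we turn to the calculation, and to the hydrogen itself. The calculation begins with H6-C6 measuring 1.10 Å at the reactant end of the path. The optimised structure has H6-C6 measuring 1.36 Å at the transition state. The forecast of 1.36 Å for H6-C6 was exactly right, which counts as a hit. Across the gap to the methylene carbon, the same structure has H6-C10 measuring 1.38 Å. The forecast of 1.42 Å for H6-C10 was 0.04 Å too long, which counts as a hit. H6-C10 at the transition state, 1.38 Å, and H6-C6, 1.36 Å, are about the same. The path then arrives at H6-C10 measuring 1.11 Å at the product end of the path.

What moves at the saddle? The computed structure has a single imaginary frequency of 1392i cm-1. H6-C10 makes up 50% of the stretching of the two forming and breaking bonds in the imaginary mode, and H6-C6 makes up 50% of the stretching of the two forming and breaking bonds in the imaginary mode.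

One note on terms for the next stretch of the board: the charges are IAO charges and the bond orders are of Wiberg's kind, in the IAO basis, at B3LYP-D3(BJ)/def2-SVP. We take each atom at both places on the path. For the travelling hydrogen we write down 0.14 e on H6 at the reactant end of the path and 0.15 e on H6 at the transition state. For the carbon it leaves we write down -0.23 e on C6 at the reactant end of the path and -0.18 e on C6 at the transition state. For the carbon it reaches we write down -0.28 e on C10 at the reactant end of the path and -0.33 e on C10 at the transition state.

Next, the bonds themselves. Around the hydrogen we find H6-C6 with a bond order of 0.46 and H6-C10 with a bond order of 0.45. Of the carbon-carbon bonds, those drawn double on the right of the arrow appear as C6-C2 with a bond order of 1.27, C9-C11 with a bond order of 1.37 and C1-C7 with a bond order of 1.40. Those drawn double on the left appear as C2-C9 with a bond order of 1.47, C11-C1 with a bond order of 1.46 and C7-C10 with a bond order of 1.38.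

How far have the two bonds at the hydrogen come? H6-C6 has covered 52% of the way to its product bond order, and H6-C10 has covered 48% of the way to its product bond order. The two forming and breaking bonds have made 50% of their change in bond order on average. The calculation also yields a synchronicity of 0.97 at the transition state. The blind forecast that the transition state would be central holds: this is a central transition state. H6-C6 and H6-C10 are about equally far along at the transition state. The path runs in one stage.

That leaves the energies, and the board needs one convention for them: unless something else is named, an energy here is an electronic energy at ωB97M-V/def2-TZVP on geometries from B3LYP-D3(BJ)/def2-SVP in the gas phase, and a barrier is counted from the reactant at its lowest located minimum. For the overall change we write down a 2.5 kcal/mol reaction energy in electronic energy between the separate, relaxed molecules of the two sides at ωB97M-V/def2-TZVP//B3LYP-D3(BJ)/def2-SVP in the gas phase. Then comes the climb itself, with a 28.6 kcal/mol barrier in electronic energy above the reactant at its lowest located minimum at ωB97M-V/def2-TZVP//B3LYP-D3(BJ)/def2-SVP in the gas phase. The blind forecast of 22.0 kcal/mol for the barrier in electronic energy above the reactant at its lowest located minimum at ωB97M-V/def2-TZVP//B3LYP-D3(BJ)/def2-SVP in the gas phase was 6.6 kcal/mol too low.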